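`CN(C)[CH2:1][CH2:5][N+:2](C)(C)[O-:8]`

H1-O8 has to be made, and H1-C1 and C5-N2 have to be broken, in `CN(C)[CH2:1][CH2:5][N+:2](C)(C)[O-:8]>>CN(C)[CH:1]=[CH2:5].C[N:2](C)[OH:8]`. As drawn, from left to right, this step is a Cope elimination. The reactant `CN(C)[CH2:1][CH2:5][N+:2](C)(C)[O-:8]` is built on two adjacent methylene carbons, C1 and C5. C1 bears a dimethylamino group and H1, and C5 bears the cationic nitrogen N2. N2 carries two methyl groups and the anionic oxygen O8. H1 lies on the carbon next to the one that bears N2. H1 passes from C1 to O8, and N2 leaves C5, taking its two methyl groups and O8 with it. C1-C5 rises to a double bond. Both products are neutral: `[CH2:5]=[CH:1]N(C)C`, a terminal alkene with the dimethylamino group on C1, and dimethylhydroxylamine `C[N:2](C)[OH:8]`, in which O8 bears the former H1. Barriers are told in electronic energy, at B3LYP-D3(BJ)/def2-SVP; nothing was optimised in a solvent model: the gas-phase geometries are kept, and the energy in such a model is computed on them as they are; the zero of every barrier is the reactant at its lowest located minimum. For this step a barrier of 25.5 kcal/mol in a conductor-like polarizable continuum model of acetonitrile stands beside one of 24.0 kcal/mol in the SMD (solvation model based on density) continuum model of acetonitrile; that makes a shift of -1.5 kcal/mol. With 64 steps of this class counted, the same change of model shifts the barrier by -1.2 kcal/mol in the median, and by -1.6 kcal/mol to -0.8 kcal/mol in eight of ten; this step belongs to those counted and lies within that span. For a further step that belongs to this class, take 1.2 kcal/mol off its barrier in the conductor-like model of acetonitrile to estimate the one in the SMD model of acetonitrile; the margin that goes with the estimate is 0.4 kcal/mol, the farthest that the span runs from its median; the margin takes up the spread of the shift: how near a continuum model comes to a real solvent is another matter. On the present step 25.5 kcal/mol less 1.2 kcal/mol comes out at 24.3 kcal/mol; the calculation in the SMD model of acetonitrile gives 24.0 kcal/mol, and that leaves 0.3 kcal/mol, inside the margin; without the 1.2 kcal/mol of the rule the gap is 1.5 kcal/mol. On the same geometries the more reliable ωB97M-V/def2-TZVP puts this step's gas-phase barrier 7.8 kcal/mol higher than B3LYP-D3(BJ)/def2-SVP does.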